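The forecaster could see the drawn structures, the list of bonds that change, and the method to be used; it could see no energy, no length and no bond order. The starting material is `C=[CH:5][C:6](=[O:8])[C:4](N)(O)[OH:2]`, a vinyl ketone whose carbonyl carbon C6 is joined to C4, a carbon that bears an amino group and two hydroxyl groups. The products are `NC(=O)O` and `C=C=CO`. Read with labels, `C=[CH:5][C:6](=[O:8])[C:4](N)(O)[OH:2]>>N[C:4](O)=[O:2].C=[C:5]=[CH:6][OH:8]`, the step asks for a good deal in one go. C4-C6 breaks. H2 leaves O2, so O2-H2 breaks and O8-H2 forms. H5 leaves C5, so C5-H5 breaks and C6-H5 forms.

The forecaster reasoned that this would be a single fragmentation with both hydrogens moving while the carbon-carbon bond gives way. It expected the collapse of C4 into a carbonyl group to help, and it expected the change of the enone into an allene with a hydroxyl group to cost energy. The forecaster argued that a carbon-hydrogen bond and a carbon-carbon bond would both have to be broken to a good extent before the new carbonyl group could pay anything back, so it expected a high barrier. For the geometry, it expected C4-C6 to be stretched but still connected, and it expected H5 to sit about midway in its transfer away from C5. With bond making and bond breaking in balance, the transition state should lie near the middle of the path.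

Now to the computed structure, starting with the carbon-carbon bond. In the reactant the optimised geometry has a C4-C6 distance of 1.55 Å at the reactant end of the path, and at the saddle point the same bond shows a C4-C6 distance of 1.83 Å at the transition state. On this bond, the forecast of 2.05 Å for C4-C6 came out 0.22 Å too long. The migrating hydrogen on the vinyl carbon comes next: the calculation starts from a C5-H5 distance of 1.09 Å at the reactant end of the path and arrives at a C5-H5 distance of 1.71 Å at the transition state. The forecast of 1.35 Å for C5-H5 came out 0.36 Å too short. The partner bond that receives H5 has a C6-H5 distance of 1.17 Å. The motion across the saddle point belongs to a single imaginary frequency of 799i cm-1, and of the stretching of the several forming and breaking bonds in the imaginary mode, C5-H5 makes up 59%.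

How far have the bonds come? A word on terms: by bond order is meant the Wiberg bond order in the IAO basis, by charge the IAO charge, at B3LYP-D3(BJ)/def2-SVP. For the hydrogen on carbon, C5-H5 has covered 78% of the way to its product bond order at the transition state, and C6-H5 has covered 68% of the way to its product bond order. For the cleaving bond, C4-C6 has covered 39% of the way to its product bond order. For the hydrogen between the oxygens, O2-H2 has covered 25% of the way to its product bond order, and along the path O8-H2 and O2-H2 change together. Over the whole set, on average the several forming and breaking bonds stand at 47% of their change in bond order at the transition state. As to where the saddle point lies, the blind forecast that the transition state would be central holds: the transition state is central.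

That leaves the energies, and for these the level is ωB97M-V/def2-TZVP//B3LYP-D3(BJ)/def2-SVP in the gas phase and the energies are given in electronic energy, unless something else is named; a barrier is counted from the minimum at the reactant end of the path. The products lie at a reaction energy of 15.6 kcal/mol in electronic energy between the minima at the two ends of the path at ωB97M-V/def2-TZVP//B3LYP-D3(BJ)/def2-SVP in the gas phase. The climb to the saddle point comes out as a 91.2 kcal/mol barrier in electronic energy above the minimum at the reactant end of the path at ωB97M-V/def2-TZVP//B3LYP-D3(BJ)/def2-SVP in the gas phase. The blind forecast of 42.0 kcal/mol for the barrier in electronic energy above the minimum at the reactant end of the path at ωB97M-V/def2-TZVP//B3LYP-D3(BJ)/def2-SVP in the gas phase came out 49.2 kcal/mol too low.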